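In this series the group that varies stands directly on a reacting atom. The ethyl member is drawn as `CC[C:1]1=[CH:8][CH:6]=[CH:7]C1.C1COC([CH:5]=[O:4])O1>>CC[C@:1]12C[C@H:7]([CH:6]=[CH:8]1)[C@@H:5](C1OCCO1)[O:4]2`. Here C1 of the cyclopentadiene ring carries the ethyl group, C7 at the far end of the diene carries a hydrogen, and the carbonyl carbon C5 of the aldehyde `O=CC1OCCO1` carries a hydrogen and a dioxolane ring. The diene of the methyl member is `CC1=CC=CC1`, that of the methoxycarbonyl member is `COC(=O)C1=CC=CC1`, and that of the chloro member is `ClC1=CC=CC1`. The aldehyde is the same in all four.

Two bonds form in every member, C7-C5 and C1-O4. As drawn, C5-O4, C8-C1 and C7-C6 each drop to a single bond, and C6-C8 rises to a double bond. The atoms C1, C8, C6, C7, C5 and O4 therefore make up a ring of six atoms at the transition state. The ethyl product is `CC[C@@:1]12[CH:8]=[CH:6][C@@H:7](C1)[C@@H:5](C1OCCO1)[O:4]2`. In it C1 and C7 are bridgeheads, linked by the old methylene carbon of the diene ring, by C8 and C6, and by O4 and C5.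

The drawings sort the members by the atom that joins the group to C1. In the ethyl and methyl members it is a carbon bearing carbon and hydrogen alone. In the methoxycarbonyl member it is a carbonyl carbon, and that carbonyl stands next to the C8-C1 double bond. In the chloro member a chlorine atom sits on C1 itself. In all four, C1 is the carbon that takes up O4, while the group lies two ring bonds from C7.

The order of the barriers is open to a forecast from the structures alone. The forecaster reasoned that the carbonyl partner would be electron-poor and that an electron-rich diene would favour the reaction. It reasoned that alkyl groups would donate electron density into the diene and that the methyl and ethyl members should be the easiest. The forecaster argued that the larger ethyl group should cost slightly more at the carbon bonding to oxygen, which would place methyl just below ethyl. The chloro group was thought to withdraw electrons inductively and to return some through its lone pairs. The forecaster judged that the chloro member should be harder than the alkyl cases but should stop short of the hardest. The methoxycarbonyl group was expected to withdraw strongly and to pull down the occupied orbital of the diene. It would also be the largest group at the reacting terminus, and the forecaster concluded that its member should have the highest barrier.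

Unless something else is named, an energy here is an electronic energy at ωB97M-V/def2-TZVP on geometries from B3LYP-D3(BJ)/def2-SVP in the gas phase and a barrier is counted from the separated molecules. Now the barriers. The blind forecast that the barriers would rise in the order the methyl member, the ethyl member, the chloro member and the methoxycarbonyl member holds as far as the calculation tells them apart: in rising order of the barrier in electronic energy above the separated molecules at ωB97M-V/def2-TZVP//B3LYP-D3(BJ)/def2-SVP in the gas phase: the methyl member, 11.7 kcal/mol, and the ethyl member, 11.9 kcal/mol, about the same; the chloro member, 14.2 kcal/mol; the methoxycarbonyl member, 18.2 kcal/mol. The spread comes to a range of 6.5 kcal/mol between the lowest and the highest value of the barrier in electronic energy above the separated molecules at ωB97M-V/def2-TZVP//B3LYP-D3(BJ)/def2-SVP in the gas phase in the series. Beside it stands a range of 5.8 kcal/mol between the lowest and the highest value of the barrier in electronic energy above the separated molecules at B3LYP-D3(BJ)/def2-SVP in the gas phase in the series.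

Does the reaction energy go along with the barrier? In rising order of the reaction energy in electronic energy between the separate, relaxed molecules of the two sides at ωB97M-V/def2-TZVP//B3LYP-D3(BJ)/def2-SVP in the gas phase: the ethyl member, -19.3 kcal/mol, and the methyl member, -19.1 kcal/mol, and the chloro member, -18.5 kcal/mol, about the same; the methoxycarbonyl member, -12.2 kcal/mol.

How close do the reacting atoms come at the saddle point? For the carbon-oxygen contact, in rising order of the length of C1-O4 at the transition state: the methoxycarbonyl member, 2.17 Å; the chloro member, 2.21 Å, and the ethyl member, 2.22 Å, and the methyl member, 2.22 Å, about the same. At the other end of the ring, the calculation gives C7-C5 measuring 1.92 Å at the transition state of the methyl member and C7-C5 measuring 1.92 Å at the transition state of the ethyl member. The remaining two structures have C7-C5 measuring 1.91 Å at the transition state of the chloro member and C7-C5 measuring 1.89 Å at the transition state of the methoxycarbonyl member.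

Distances leave open how much of each bond exists at that point, and bond orders address this. Bond orders are Wiberg bond orders in the IAO basis, at B3LYP-D3(BJ)/def2-SVP. C7-C5 has covered 55% of the way to its product bond order at the transition state of the methyl member, while C1-O4 has covered 27% of the way to its product bond order. The ethyl structure comes next: C7-C5 has covered 54% of the way to its product bond order at the transition state of the ethyl member, and C1-O4 has covered 27% of the way to its product bond order. With chlorine on the ring, C7-C5 has covered 55% of the way to its product bond order at the transition state of the chloro member, and C1-O4 has covered 27% of the way to its product bond order.

The methoxycarbonyl member has a shape label of its own. Its transition state is exo and s-trans, with the oxygen of the non-reacting carbonyl group on the side of its bond to C1 away from the double bond C8-C1. C7-C5 has covered 58% of the way to its product bond order at the transition state of the methoxycarbonyl member, and C1-O4 has covered 30% of the way to its product bond order. As for the place of the saddle point on the path, the transition state is central in all four members.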